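In `C[C:7](C)=[CH:8][CH2:1][O:4][S@:2](=O)c1cccc(Cl)c1>>C[C:7](C)([CH:8]=[CH2:1])[S:2](=O)(c1cccc(Cl)c1)=[O:4]`, you have one bond to make, C7-S2, and one to break, C1-O4. The step drawn here, read from left to right, is a [2,3] rearrangement of an allyl sulfinate to an allyl sulfone. What do you have on the left? The sulfinate: S2 carries one doubly bonded oxygen, a meta-chlorophenyl ring and O4, and the drawing marks S2 as a stereocentre. O4 is singly bonded to S2 and to C1. And what hangs on O4? The allyl chain: C1 is a methylene carbon joined to C8, a carbon with one hydrogen, and C8 is double-bonded to C7, which carries two methyl groups. Now look at the right side, where you have the sulfone. S2 has four partners there: two doubly bonded oxygens, one of them O4, then the meta-chlorophenyl ring and C7. The drawing puts no stereo mark on S2 on this side. C7 carries its two methyl groups, S2 and C8, and C8 is double-bonded to C1, a terminal methylene. Where on the chain is the new bond? At C7, the end opposite C1, with C8 between them. What happens to the bonds of the chain? C7-C8 drops to a single bond, and C8-C1 rises to a double bond. And at the sulfur? O4-S2 rises to a double bond. The energies are electronic, in the gas phase; the two levels differ in how the energy is computed, not in the structures: the geometries are those of B3LYP-D3(BJ)/def2-SVP; each reaction energy is taken between the reactant and the product, each at its lowest located minimum. This step's reaction energy reads 6.6 kcal/mol at B3LYP-D3(BJ)/def2-SVP and -7.9 kcal/mol at ωB97M-V/def2-TZVP: a shift of -14.5 kcal/mol; the two levels give the reaction energy opposite signs. For this class (98 counted steps), the same change of level shifts the reaction energy by -14.6 kcal/mol in the median, by -15.4 kcal/mol to -13.5 kcal/mol in eight of ten; this step, not one of those counted, lies inside that span. For a further step of this class, the estimate of the reaction energy at ωB97M-V/def2-TZVP is the value at B3LYP-D3(BJ)/def2-SVP less 14.6 kcal/mol, usually to within 1.1 kcal/mol, as far as that span reaches from the median; that margin is on the change of level alone. For this step the rule yields 6.6 kcal/mol less 14.6 kcal/mol, that is -8.0 kcal/mol; at ωB97M-V/def2-TZVP the calculation gives -7.9 kcal/mol; the difference, 0.1 kcal/mol, is inside the margin; without the median shift the two values lie 14.5 kcal/mol apart.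

How often such an estimate holds was counted on some computed cases of the class; for further cases it may hold less often.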